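Take the reaction as drawn, `[H]/[N:4]=[CH:9]\C.N/[CH:7]=[CH:3]/O>>C[CH:9]1[NH:4][CH:7](N)[CH:3]1O`, and read off what sits on the reacting atoms: C9 carries a methyl group and one hydrogen, N4 carries one hydrogen, C7 carries an amino group and one hydrogen, and C3 carries a hydroxyl group and one hydrogen. What changes in this step is this: a carbon-carbon bond forms, a carbon-nitrogen bond forms, a carbon-carbon double bond becomes a single bond and a carbon-nitrogen double bond becomes a single bond; the class of this step holds steps that start from two molecules, taken from a public data set and computed anew, that share one pattern of such changes with it. Of a structure only the changing bonds, and which of them have an atom in common, decide on membership; 10 non-hydrogen atoms is the largest member's size.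

What are the two molecules you have in front of you? One is an imine, with its double bond between C9 and N4. The other is an alkene, with its double bond between C7 and C3, and with nitrogen attached at one end and oxygen at the other. Which atom of the imine meets which atom of the alkene? C9-C3 forms, joining the imine carbon to the carbon with the hydroxyl group. N4-C7 forms, joining the imine nitrogen to the carbon with the amino group. C3-C7 drops to a single bond, and C9-N4 drops to a single bond. What is new in the product? It is an azetidine, a saturated ring of four atoms with N4 as its one nitrogen, bonded now to both C9 and C7. And at the saddle point? There, the reacting atoms form a ring of four atoms.

Both barriers count from the separated molecules, at B3LYP-D3(BJ)/def2-SVP, with geometries and harmonic frequencies of that level, as ideal gases at 298.15 K and 1 atm each; in this class two molecules meet at the saddle point. To the electronic barrier are added the changes in zero-point energy and thermal enthalpy and the entropy term, which is minus the temperature times the change in entropy. This step has an electronic barrier of 50.5 kcal/mol; in free energy it stands at 63.7 kcal/mol: a correction of +13.2 kcal/mol. Two molecules become one unit at the saddle point, so free motion turns into vibration: the entropy term alone comes to +13.3 kcal/mol. 82 steps counted for the class: a median correction of +13.4 kcal/mol, four in five between +12.1 kcal/mol and +14.4 kcal/mol; this step's correction lies inside that range. An estimate for a further step of the class: its electronic barrier and 13.4 kcal/mol on top, give or take 1.3 kcal/mol; at least four counted steps in five bear that out. 50.5 kcal/mol plus 13.4 kcal/mol makes 63.9 kcal/mol; computed: 63.7 kcal/mol; the gap, 0.2 kcal/mol, lies inside the margin.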